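`C[C:1]#[CH:3].C1CCC([S:8][OH:9])C1>>C[C:1](=[CH2:3])[S@:8](C1CCCC1)=[O:9]`

`C[C:1]#[CH:3].COc1cccc([S:8][OH:9])c1>>COc1cccc([S@:8]([C:1](C)=[CH2:3])=[O:9])c1`

The two reactions shown share their class: either one, taken from left to right as drawn, is a syn addition of a sulfenic acid to an alkyne over five centres, giving the vinyl sulfoxide.

The single change is the group on S8: cyclopentyl in the cyclopentyl member, 3-methoxyphenyl in the 3-methoxyphenyl member. The cyclopentyl group is a saturated ring of five carbons; the 3-methoxyphenyl group is a benzene ring bearing a methoxy group. Read each reaction from its two ends. On the left-hand side stand two molecules: the alkyne, with its methyl group on C1 and its terminal hydrogen on C3, and the sulfenic acid, where S8 carries O9 and O9 carries H9. On the right-hand side stands one molecule, the vinyl sulfoxide, with S8 on C1 of a carbon-carbon double bond whose C3 end is a methylene. The bond count is the same for both members. Two bonds are new on the right: C1-S8 and C3-H9. One is gone: O9-H9. C3-C1 is drawn triple on the left and double on the right, and S8-O9 single on the left and double on the right. On both sides the changed group is bonded straight to S8 through a ring carbon, which puts it on an atom whose bonds change. In the 3-methoxyphenyl member the methoxy group stands further off, at the meta position of the ring.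

One definition serves both members: right-hand side less left-hand side, taken between the separate, relaxed molecules of the two sides; reaction energies are ranked with their signs, the more negative being the lower, and not ranked at 1.0 kcal/mol or less apart; the structures of reactants and products were optimised once, at B3LYP-D3(BJ)/def2-SVP, and both levels use them; what is compared throughout is the electronic reaction energy in the gas phase.

Taken at B3LYP-D3(BJ)/def2-SVP, the reaction energy is -27.5 kcal/mol in the cyclopentyl member's case and -25.3 kcal/mol in the 3-methoxyphenyl member's; the two differ by 2.2 kcal/mol, with the cyclopentyl member the lower.

The cyclopentyl member's reaction energy at B3LYP-D3(BJ)/def2-TZVP amounts to -32.5 kcal/mol, the 3-methoxyphenyl member's to -31.5 kcal/mol; the two differ by 1.0 kcal/mol: too close to call.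

On paper, the 3-methoxyphenyl member's reaction forwards and the cyclopentyl member's backwards add up to an exchange, whose energy is the 3-methoxyphenyl member's reaction energy less the cyclopentyl member's.

On going from B3LYP-D3(BJ)/def2-SVP to B3LYP-D3(BJ)/def2-TZVP the reaction energy of the cyclopentyl member shifts by -5.0 kcal/mol, the one of the 3-methoxyphenyl member by -6.2 kcal/mol; the difference between the two changes by 1.2 kcal/mol, from +2.2 kcal/mol to +1.0 kcal/mol.

The count for this class covers 217 pairs built from 172 reactions: this change of level shifts a reaction energy by 5.9 kcal/mol and the difference within a pair by 0.4 kcal/mol, median sizes; in eight pairs out of ten the difference changes by at most 1.2 kcal/mol; a lower member can be named at B3LYP-D3(BJ)/def2-SVP in 144 pairs: at B3LYP-D3(BJ)/def2-TZVP the same member is lower in 120, the other in none, and the call is too close in 24; that count includes this pair.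

In the case of one more pair from this class, estimate the difference at B3LYP-D3(BJ)/def2-TZVP by the one at B3LYP-D3(BJ)/def2-SVP; eight times out of ten the two lie within 1.2 kcal/mol; the lower member stays the lower in 120 of 144 pairs that can be ranked; the 0.4 kcal/mol of a difference compares with 5.9 kcal/mol for a reaction energy on its own: at least double; the counts compare one setting with the other and give no verdict on either level.

In this pair the difference changes by 1.2 kcal/mol, within the rule's 1.2 kcal/mol; the cyclopentyl member lies lower at B3LYP-D3(BJ)/def2-SVP, while at B3LYP-D3(BJ)/def2-TZVP no lower member can be named.

How often such an estimate holds was counted on some computed cases of the class; for further cases it may hold less often.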